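`O=[C:9]1[O:8][C@H:10]2[CH:6]=[CH:4][C@:7]1(Cl)[CH:11]=[C:3]2c1ccc(C(F)(F)F)cc1`

C7 carries the chlorine and is bonded to the carbonyl carbon C9. C10 carries a hydrogen and is bonded to the ring oxygen O8. C9 and O8 are bonded to each other, which bridges C7 and C10 across a six-membered carbon ring. C10 is also bonded to C3, which carries a phenyl ring with a trifluoromethyl group and is drawn double to C11. As drawn, the step is `O=[C:9]1[O:8][C@H:10]2[CH:6]=[CH:4][C@:7]1(Cl)[CH:11]=[C:3]2c1ccc(C(F)(F)F)cc1>>O=[C:9]=[O:8].FC(F)(F)c1ccc(-[c:3]2[cH:10][cH:6][cH:4][c:7](Cl)[cH:11]2)cc1`. As drawn, from left to right, this step is a retro-Diels-Alder loss of carbon dioxide from the bicyclic adduct of a 2-pyrone and an alkyne.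

Two bonds break, C7-C9 and C10-O8, which frees C9 and O8 as `O=C=O` and leaves the six ring carbons as a benzene ring in `FC(F)(F)c1ccc(-c2cccc(Cl)c2)cc1`.

From these groups the forecaster reasoned that C10-O8 would lead and C7-C9 would lag. It reasoned that stretching C10-O8 would let charge or radical character at C10 spread into the neighbouring double bond and the aryl group, but it was mistaken about the aryl group, which sits on C3, the middle carbon of the allyl unit, where that character does not spread. It judged a carbon-carbon bond to a carbonyl carbon to be sturdier than this carbon-oxygen bond. The forecaster expected a single transition state and no intermediate, because the forming benzene ring should drive out the remaining bond without pause. The forecaster argued that the barrier would be set by stretching two bonds in a rigid bicyclic skeleton before the new ring could pay off. The forecaster judged that the strong driving force would place the transition state at a central position.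

The calculation takes over here. The level is B3LYP-D3(BJ)/def2-SVP in the gas phase and the energies are given in electronic energy, unless something else is named; a barrier is counted from the minimum at the reactant end of the path. Likewise, by bond order is meant the Wiberg bond order in the IAO basis.

Where does the transition state lie? The transition state lies at 35% of the stretch of the path in which the bonds change. The two bonds to look at there are C7-C9 and C10-O8. 35% into the stretch of the path in which the bonds change, the electronic energy at B3LYP-D3(BJ)/def2-SVP in the gas phase stands at 14.5 kcal/mol above the minimum at the reactant end of the path; C7-C9 is 1.84 Å long (bond order 0.56), C10-O8 is 1.86 Å long (0.49). Concerning its position, the blind forecast that the transition state would be central holds: the two breaking bonds have made 41% of their change in bond order at the transition state, on average: by that measure (under 40% early, over 60% late) it is central; where it lies on the way, in per cent of the stretch, is another measure.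

How high is the climb to it? The calculation arrives at a barrier in electronic energy above the minimum at the reactant end of the path at ωB97M-V/def2-TZVP//B3LYP-D3(BJ)/def2-SVP in the gas phase that comes to 19.1 kcal/mol. Beside that stands a barrier in electronic energy above the minimum at the reactant end of the path at B3LYP-D3(BJ)/def2-SVP in the gas phase that comes to 14.5 kcal/mol. The blind forecast of 27.0 kcal/mol for the barrier in electronic energy above the minimum at the reactant end of the path at B3LYP-D3(BJ)/def2-SVP in the gas phase was 12.5 kcal/mol too high.

Do C7-C9 and C10-O8 change one after the other? C10-O8 reaches half of its change at 38% of the stretch of the path in which the bonds change, and C7-C9 reaches half of its change at 45% of that stretch. On the sequence, the blind forecast that C10-O8 would change before C7-C9 along the path has the numbers leaning in its favour: they put C10-O8 ahead, though not by enough on every measure for a firm call.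

In how many stages do the bonds change? The forecast that the path would run in one stage holds: along the path the bonds change in one stage.

The path goes on, and the bonds to look at are again C7-C9 and C10-O8. 74% into the stretch of the path in which the bonds change, the electronic energy at B3LYP-D3(BJ)/def2-SVP in the gas phase stands at 7.3 kcal/mol below the minimum at the reactant end of the path; C7-C9 is 2.20 Å long (bond order 0.16), C10-O8 is 2.13 Å long (0.10). At 74% of that stretch the path is not yet at its end: the energy there lies 49.6 kcal/mol above the minimum at the product end of the path. The step has a -56.9 kcal/mol reaction energy in electronic energy between the minima at the two ends of the path at B3LYP-D3(BJ)/def2-SVP in the gas phase.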